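How high is the barrier for this step? Here is the drawing: `O[C@@H](CCc1ccccc1)C[C:1](Cc1ccccc1)=[O:5].[RuH:4]1<-2<-3<-4<-5<-6(<-[cH]7[cH]2[cH]3[cH]6[cH]4[cH]57)<-[NH:3](CC[O]1)C>>O[C@@H](CCc1ccccc1)C[C@H:1](Cc1ccccc1)[OH:5].[Ru:4]<-1<-2<-3<-4<-56(<-[cH]7[cH]5[cH]4[cH]3[cH]2[cH]71)[O]CC[N:3]6C`

The change drawn is a transfer of two hydrogens, one from ruthenium and one from nitrogen, to a carbonyl group. The carbonyl C1-O5 carries a benzyl group on one side and, on the other, a chain with a hydroxyl on it and a phenyl group at its end. The source of both energies and geometries is OrbMol v2, a neural network potential. At the start Ru4 bears benzene and an amino alkoxide. Ru4 holds H4, while N3 is bonded to Ru4 and holds H3 and a methyl group. In the drawing C1-H4 and O5-H3 form, and Ru4-H4 and N3-H3 break. This is one step of the cycle, from a complex treated as already formed. The two drawn molecules form a single complex at the start and at the end.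

The forecaster had the structures, the type of step, the method and a remark on the start, and no number. The forecaster read a concerted delivery from outside the metal's inner sphere, through a ring of Ru4, H4, C1, O5, H3 and N3. It judged the benzene ring an electron-rich spectator that kept the hydride fairly nucleophilic, and it reasoned that the anionic alkoxide arm pushed further density onto ruthenium, activating H4 and later supporting the amido product by donation into the unsaturated metal. It rated the ketone as moderately electrophilic, with the benzyl side helping slightly and adding some bulk, and it allowed that the side-chain hydroxyl might hold the carbonyl by a hydrogen bond. It expected the hydride to lead and the proton to lag, giving an asynchronous saddle point with O5 strongly hydrogen-bonded to H3, the new bond from C1 to H4 still long and the old bond from Ru4 to H4 stretched only modestly. It reasoned that the energy was counted from a hydrogen-bonded minimum with the reacting groups already well placed, and it looked for a modest barrier. The forecaster weighed the loss of the carbon-oxygen pi bond against the new bonds to hydrogen at carbon and oxygen and the cost of an unsaturated amido complex, and it judged the step about thermoneutral, slightly uphill, with the product alcohol perhaps held on the basic nitrogen.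

Now the calculation. OrbMol v2 was fitted to ωB97M-V/def2-TZVPD; a small network trained at that level on like steps corrected its electronic energies. Zero-point energy is left out of the electronic energies, and a hydrogen moves in this step. Counting starts at the first minimum, with gas-phase electronic energy. The calculated step has a barrier of 11.2 kcal/mol. The start is one located arrangement of the partners, in one conformer, which need not be the lowest. For the barrier the guess was 9.5 kcal/mol, 1.7 kcal/mol too low. The second minimum sits 1.4 kcal/mol above the first. The calculation also gives a return barrier of 9.8 kcal/mol. The guess of 3.0 kcal/mol for end minus start was 1.6 kcal/mol too high.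

Next comes the geometry of the ring that carries both hydrogens. At the saddle point C1-H4 reads 1.18 Å, and at the saddle point Ru4-H4 reads 1.94 Å. O5-H3 comes to 1.35 Å in the transition state, and at the saddle point N3-H3 is 1.17 Å. O5-C1 is 1.34 Å at the saddle point, and Ru4-N3 is 2.10 Å in the transition state. The angle Ru4-H4-C1 measures 156° in the transition state, and the angle N3-H3-O5 is 171° at the transition state. The hydride still bridges metal and carbon at the saddle point, nearer to carbon, while the proton is on the move. For C1-H4 in the transition structure the guess was 1.52 Å, 0.34 Å too long. The guess of 1.73 Å for Ru4-H4 in the transition state proved 0.21 Å too short. The path runs through to the alcohol, and it is less sure that no ion pair, with the hydride alone moved, lies on the way behind a saddle point of its own. Bond lengths at the start and the end are left out, as too few were checked.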